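Question: what does the step `F[C:5]([CH:8]=[CH2:4])=[CH2:3].CC1(C)CC(C)(C)[C:1]1=[S:2]>>CC1(C)CC(C)(C)[C:1]12[CH2:4][CH:8]=[C:5](F)[CH2:3][S:2]2` do to its atoms, and how large is the correction between the two kinds of energy in which its reaction energy can be told?

In the diene `[CH2:4]=[CH:8][C:5](=[CH2:3])F`, a fluorine atom stands on C5, next to the methylene end C3, while C8, next to the other methylene end C4, bears a hydrogen atom. In the thiocarbonyl compound `CC1(C)CC(C)(C)[C:1]1=[S:2]`, C1 carries the double bond to the sulfur atom S2 and belongs to a four-membered carbon ring, and the two ring carbons beside C1 each bear two methyl groups.

As drawn, from left to right, this step is a hetero-Diels-Alder reaction of a diene with a thiocarbonyl compound.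

The reacting atoms are the methylene ends C3 and C4 of the diene and the two atoms C1 and S2 of the thiocarbonyl group. Two bonds form: C4-C1 forms, joining one methylene end to the ring carbon, and C3-S2 forms, joining the other methylene end to sulfur. Three double bonds of the reactants are gone: C1-S2 drops to a single bond, C4-C8 drops to a single bond and C5-C3 drops to a single bond. C8-C5 rises to a double bond, with the fluorine-bearing C5 at one end. The product `CC1(C)CC(C)(C)C12CC=C(F)CS2` is one molecule with a six-membered ring of five carbons and one sulfur, and this ring shares one carbon with the four-membered ring.

A reaction energy here is the product side's energy less the reactant side's, taken between the separate, relaxed molecules of the two sides; the class is one in which two molecules become one; everything here is at B3LYP-D3(BJ)/def2-SVP in the gas phase, the geometries and harmonic frequencies too; free energies are for ideal gases at 298.15 K, each species at 1 atm; the entropy term of a correction is minus that temperature times the change of entropy, so a loss of entropy gives it a plus sign. This step's reaction energy is -32.0 kcal/mol in electronic energy and -12.5 kcal/mol in free energy: a correction of +19.5 kcal/mol. +16.2 kcal/mol is the entropy term by itself: two freely moving molecules have become one, which trades translation and rotation for vibration; the rest of the correction, +3.3 kcal/mol, is zero-point energy and thermal enthalpy. Over all 30,148 computed steps in which two molecules become one, whatever their class, none larger than 28 non-hydrogen atoms, the median correction is +18.1 kcal/mol, four in five from +16.0 kcal/mol to +19.8 kcal/mol; where no class is known, the rule by the count of molecules serves: add 18.1 kcal/mol to the electronic reaction energy and keep a margin of 2.1 kcal/mol. The margin is too narrow for some kinds of joining, though, whose correction is only about 15 kcal/mol. +17.9 kcal/mol is the median correction of 160 counted steps of this one class; four in five of them lie from +16.9 kcal/mol to +18.9 kcal/mol; the step told here stands over that range. With the class known, add 17.9 kcal/mol to a further step's electronic reaction energy to get the one in free energy, with a margin of 1.0 kcal/mol (how far that range reaches from its median: at least four in five of the counted steps stay within that margin); what the margin covers is the correction's spread, not the error of a reaction energy. For this step the count of molecules alone leads to -13.9 kcal/mol, the calculation to -12.5 kcal/mol: a gap of 1.4 kcal/mol, inside the count's margin of 2.1 kcal/mol. With the class's median instead, -32.0 kcal/mol plus 17.9 kcal/mol makes -14.1 kcal/mol, 1.6 kcal/mol away from the computed -12.5 kcal/mol, outside the class's margin of 1.0 kcal/mol; of the two the rule by the count of molecules lands nearer.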